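Start at the reactant end of the path, before any bond has started to change. The reaction as drawn is `CC[C:4]#[N+:1][CH2-:5].C[C:2]([N+](=O)[O-])=[CH2:7]>>CC[C:4]1=[N:1][CH2:5][CH2:7][C@@:2]1(C)[N+](=O)[O-]`. The step drawn here, read from left to right, is a 1,3-dipolar cycloaddition of a nitrile ylide to an alkene.

The nitrile ylide `CC[C:4]#[N+:1][CH2-:5]` has three atoms to keep in view: C4, N1 and C5. As drawn, C4 is joined to N1 by a triple bond and N1 to C5 by a single bond. N1 carries the formal positive charge and C5 the formal negative charge. C5 is a methylene end with two hydrogens on it. C4 carries no hydrogen, and its one substituent is an ethyl group.

The alkene `C[C:2]([N+](=O)[O-])=[CH2:7]` has its double bond between C2 and C7. C7 is a plain methylene end. C2 carries no hydrogen: a methyl group and a nitro group both sit on it, with the nitrogen of the nitro group bonded directly to C2.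

Now the bonds. Two bonds form, and each joins an end of the ylide to an end of the alkene: C4-C2 and C5-C7. Read by the labels, C4 with its ethyl group meets C2 with its methyl and nitro groups, and the two methylene ends, C5 and C7, meet each other. C2-C7 drops to a single bond. Nothing breaks as drawn. The carbon-nitrogen triple bond of the ylide appears as a double bond in the product, and the formal charges on N1 and C5 are gone from the drawing. The only formal charges left are those inside the nitro group.

The product `CC[C:4]1=[N:1][CH2:5][CH2:7][C@@:2]1(C)[N+](=O)[O-]` has a five-membered ring, running C4, N1, C5, C7, C2 and back to C4. C2 is now a stereocentre with four different groups on it: the ring atoms C4 and C7, the methyl group and the nitro group. C4 still carries the ethyl group and is doubly bonded to N1. C5 and C7 are neighbouring methylene groups of the ring, each with two hydrogens.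

A bond's progress is the share made of its change in Wiberg bond order from end to end of the path; the energies, electronic, in the gas phase, at B3LYP-D3(BJ)/def2-SVP, count from the complex of the two partners. The step has a barrier of 3.1 kcal/mol and a reaction energy of -64.1 kcal/mol. The saddle point in numbers: C4-C2 2.55 Å (bond order 0.12) and C5-C7 2.49 Å (bond order 0.24). 18%: so far, on the mean, the two forming bonds have come at the saddle point; over 166 steps of the class, computed alike, the median is 23%, and the middle eight tenths run from 17% to 27%: this step lies at the lower edge of that span, within a point of its end. Of these steps the half with a reaction energy of -61.9 kcal/mol or under has its saddle points at a median of 22%, the other half at 24%: in this class the bonds have come less far at the saddle points of the more downhill steps; this step is of the more downhill half. Three classes, computed alike and ordered by their median reaction energies, each with that median and, behind it, the median of how far the bonds have come at its saddle points: this step's own class, 166 steps: -61.9 kcal/mol, 23%; 251 steps of the kind a [2+2] cycloaddition of two ketenes to a 4-alkylidene beta-lactone (the diketene type): -30.8 kcal/mol, 33%; 382 steps of the kind an azide-tetrazole ring closure: +0.9 kcal/mol, 36%. A next step of this step's class has 6 points to allow for around the class's median: eight of ten or more of its steps keep within that; less far the more downhill that next step is. For steps of this kind the more reliable ωB97M-V/def2-TZVP puts the reaction energy about 8 kcal/mol lower than B3LYP-D3(BJ)/def2-SVP does, which would make it about -72 kcal/mol for this step. At ωB97M-V/def2-TZVP the median reaction energy for this step's class would be about -70 kcal/mol in place of -61.9 kcal/mol. At ωB97M-V/def2-TZVP the median reaction energy for the azide-tetrazole ring closure would be about -5 kcal/mol in place of +0.9 kcal/mol, so over half of the steps counted for it are downhill, not uphill.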